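Start with the ring as drawn, `O=C[C:4]1=[CH:7][C@H:2](c2ccccc2)[N:8]=[N:6][CH2:5]1`. The ring has six members. Going round it, one meets C2, N8, N6, C5, C4 and C7. C2 carries one hydrogen and a phenyl group, and it is bonded to N8. C5 is a methylene group bonded to N6. N6 and N8 are joined by a double bond. The formyl group sits on C4, and C4 is drawn double to C7, a carbon with one hydrogen that links C4 to C2.

Which bonds have to go? The reaction as drawn for the first path is `O=C[C:4]1=[CH:7][C@H:2](c2ccccc2)[N:8]=[N:6][CH2:5]1>>O=C[C:4](/[CH:7]=[CH:2]/c1ccccc1)=[CH2:5].[N:8]#[N:6]`. C2-N8 breaks and C5-N6 breaks, and N6 and N8 leave as `N#N`. What remains is a chain of four carbons: C5, C4, C7 and C2. C4-C5 rises to a double bond, C2-C7 rises to a double bond, and C7-C4 drops to a single bond. The formyl group stays on C4 and the phenyl group stays on C2.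

Where, then, is the fork? Both paths start from the same ring and lose the same two bonds. They part in the geometry of the new double bond between C2 and C7. The E-alkene path ends in `[CH2:5]=[C:4](C=O)/[CH:7]=[CH:2]/c1ccccc1`, and the Z-alkene path ends in `[CH2:5]=[C:4](C=O)/[CH:7]=[CH:2]\c1ccccc1`. On the E-alkene the phenyl group and C4 stand trans across that bond, and on the Z-alkene they stand cis.

What could be expected from the structures alone? The forecaster reasoned that the diene would be born with C5 and C2 still near the departing nitrogen pair. The phenyl group on C2 would then lie either on the outer edge of the forming diene or tucked inward toward C5. The outer orientation should give the E-alkene, and the inner one should give the Z-alkene. An inward phenyl group would run into the hydrogens on C5 and, the forecaster mistakenly thought, the formyl group on C4, which in fact points outward, away from the phenyl group. It would have to twist out of conjugation or bend the forming diene. An outward phenyl group should meet nothing and should conjugate freely with the new double bond. The forecaster expected that the E-alkene path would have the lower barrier. The forecaster guessed a figure for the gap as well.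

Unless something else is named, an energy here is an electronic energy at ωB97M-V/def2-TZVP on geometries from B3LYP-D3(BJ)/def2-SVP in the gas phase, and a barrier is counted from the reactant at its lowest located minimum. On the order of the two paths, the blind forecast that the E-alkene path would have the lower barrier holds: the barrier in electronic energy above the reactant at its lowest located minimum at ωB97M-V/def2-TZVP//B3LYP-D3(BJ)/def2-SVP in the gas phase on the Z-alkene path, 12.2 kcal/mol, is higher than that on the E-alkene path, 8.4 kcal/mol. The blind forecast of 3.5 kcal/mol for the gap by which the E-alkene path would lie below the other, both barriers taken in electronic energy above the reactant at its lowest located minimum at ωB97M-V/def2-TZVP//B3LYP-D3(BJ)/def2-SVP in the gas phase, came out 0.3 kcal/mol too small, which counts as a hit.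

What does the calculation make of the fork as a whole? The E-alkene path is favoured over the Z-alkene path, of the paths computed. Between the two saddle points, the barrier in electronic energy above the reactant at its lowest located minimum at ωB97M-V/def2-TZVP//B3LYP-D3(BJ)/def2-SVP in the gas phase of the Z-alkene path lies 3.8 kcal/mol above that of the E-alkene path.

How far along the way to dinitrogen do the saddle points stand? By bond order is meant the Wiberg bond order in the IAO basis, by charge the IAO charge, at B3LYP-D3(BJ)/def2-SVP. The transition state is early in both paths.

And the four atoms that each lose a bond, C2, C5, N6 and N8? The two paths are about the same in the mean share of their change in bond order that the two breaking bonds have made, the charge on C2, the charge on C5, the charge on N6, the charge on N8 and the synchronicity, all at the transition state.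

The end points are a separate question. Both paths release dinitrogen, and their diene products carry the same atoms and differ in the geometry at one double bond. For these end points, the reaction energy in electronic energy between the separate, relaxed molecules of the two sides at ωB97M-V/def2-TZVP//B3LYP-D3(BJ)/def2-SVP in the gas phase on the Z-alkene path, -35.9 kcal/mol, is higher than that on the E-alkene path, -39.1 kcal/mol.

Last come the barriers from the method that produced the geometries. The barrier in electronic energy above the reactant at its lowest located minimum at B3LYP-D3(BJ)/def2-SVP in the gas phase on the E-alkene path, 4.4 kcal/mol, is lower than that on the Z-alkene path, 7.0 kcal/mol.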